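`[NH:2]=[CH2:7].CC[C:3](O)([OH:1])[CH2:9]N`

The ring of atoms in which the bonds change has six members at the saddle point: C7, C9, C3, O1, H1 and N2, in turn. The step is drawn as `[NH:2]=[CH2:7].CC[C:3](O)([OH:1])[CH2:9]N>>CC[C:3](O)=[O:1].N[CH2:9][CH2:7][NH2:2]`.

In this step, as in every member of its class, a carbon-carbon bond forms, a hydrogen-nitrogen bond forms, a carbon-carbon bond breaks, a hydrogen-oxygen bond breaks, a carbon-oxygen single bond becomes a double bond and a carbon-nitrogen double bond becomes a single bond; the members are steps that start from two molecules, all from a public data set and recomputed here. Membership goes by the changing bonds and by which of them share an atom, not by what else the molecules bear; the largest member has 10 non-hydrogen atoms.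

The imine `[CH2:7]=[NH:2]` has a double bond between C7 and N2, with two hydrogens on C7 and one on N2. In `CC[C:3](O)([OH:1])[CH2:9]N`, C3 carries four groups: an ethyl group, two hydroxyl groups and the methylene carbon C9. O1 belongs to one of these hydroxyl groups, and H1 is its hydrogen. C9 bears two hydrogens and an amino group.

Two bonds break: C9-C3 is lost, which separates the aminomethyl group from C3, and H1-O1 breaks as well. Two bonds form: C7-C9 joins the methylene carbon to the imine carbon, and N2-H1 places the hydroxyl hydrogen on the imine nitrogen. C3-O1 rises to a double bond, and C7-N2 drops to a single bond.

The products are two separate molecules. In the carboxylic acid `CC[C:3](=[O:1])O`, C3 now bears the ethyl group, a hydroxyl group and the doubly bonded O1. In the diamine `N[CH2:9][CH2:7][NH2:2]`, the new C7-C9 bond makes up the carbon chain, and N2 now bears two hydrogens.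

In this class two molecules meet at the saddle point; level, geometries and harmonic frequencies: B3LYP-D3(BJ)/def2-SVP; ideal gases, 298.15 K, 1 atm each; barriers count from the separated molecules. To the electronic barrier are added the changes in zero-point energy and thermal enthalpy and the entropy term, which is minus the temperature times the change in entropy. This step has an electronic barrier of 46.4 kcal/mol; in free energy it stands at 57.5 kcal/mol: a correction of +11.1 kcal/mol. At the saddle point the two partners travel and tumble as one body; the free motion that is lost shows in the entropy term, +12.3 kcal/mol by itself. Among 129 steps of this class the correction runs from +9.9 kcal/mol to +12.4 kcal/mol in four cases of five, with +11.1 kcal/mol as its median; the step told here lies inside that range. With only the electronic barrier of a further step in hand: add 11.1 kcal/mol, keep 1.3 kcal/mol as margin; at least four of five counted steps lay inside. Here: 57.5 kcal/mol by the sum, 57.5 kcal/mol by the calculation: 0.0 kcal/mol apart, inside the margin. On the same geometries the more reliable ωB97M-V/def2-TZVP gives this step an electronic barrier of 58.7 kcal/mol.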